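`[CH2:2]=[CH:5][CH:9]=[CH2:1].Fc1cc(F)cc(C[CH:7]=[O:8])c1`

As drawn, the aldehyde `[O:8]=[CH:7]Cc1cc(F)cc(F)c1` carries a methylene link to a difluorophenyl ring on its carbonyl carbon C7, and the oxygen O8 is bonded to that same carbon. Its partner is a chain of four carbons with two double bonds, running from C2 through C5 and C9 to C1. In the hydrogen member, `[CH2:2]=[CH:5][CH:9]=[CH2:1]`, the end carbon C2 bears hydrogen alone. In the nitro member, `[CH2:1]=[CH:9]/[CH:5]=[CH:2]/[N+](=O)[O-]`, a nitro group replaces one hydrogen on C2. The two reactions are `[CH2:2]=[CH:5][CH:9]=[CH2:1].Fc1cc(F)cc(C[CH:7]=[O:8])c1>>Fc1cc(F)cc(C[C@H:7]2[CH2:2][CH:5]=[CH:9][CH2:1][O:8]2)c1` and `O=[N+]([O-])/[CH:2]=[CH:5]/[CH:9]=[CH2:1].Fc1cc(F)cc(C[CH:7]=[O:8])c1>>O=[N+]([O-])[C@@H:2]1[CH:5]=[CH:9][CH2:1][O:8][C@@H:7]1Cc1cc(F)cc(F)c1`. In both, C2-C7 and C1-O8 form and a six-membered ring closes, while C7-O8, C2-C5 and C1-C9 drop to single bonds and C5-C9 rises to a double bond. The varied group therefore sits directly on an atom that gains a new bond.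

The forecaster reasoned that the carbonyl carbon would be electron-poor and that the reaction should go best with a diene able to donate into the carbonyl group. The forecaster argued that the nitro group would withdraw electron density from C2 just where that atom should attack C7. It reasoned that the polarity of the partners would then be mismatched at the forming C2-C7 bond. It expected the charge-transfer stabilisation of the transition state to be reduced as well. The forecaster concluded that the hydrogen member would have the lower barrier and guessed a gap between the two members.

Unless something else is named, an energy here is an electronic energy at ωB97M-V/def2-TZVP on geometries from B3LYP-D3(BJ)/def2-SVP in the gas phase and a barrier is counted from the separated molecules. The blind forecast that the hydrogen member would have the lower barrier does not hold: the barrier in electronic energy above the separated molecules at ωB97M-V/def2-TZVP//B3LYP-D3(BJ)/def2-SVP in the gas phase for the hydrogen member, 23.6 kcal/mol, is higher than that for the nitro member, 20.3 kcal/mol. On the size of the gap, the blind forecast of 3.0 kcal/mol for the gap by which the hydrogen member would lie below the other, both barriers taken in electronic energy above the separated molecules at ωB97M-V/def2-TZVP//B3LYP-D3(BJ)/def2-SVP in the gas phase, came out 6.3 kcal/mol too large. With the nitro group on C2, the barrier in electronic energy above the separated molecules at ωB97M-V/def2-TZVP//B3LYP-D3(BJ)/def2-SVP in the gas phase of the nitro member lies 3.3 kcal/mol below that of the hydrogen member.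

The transition state of each member is endo, and the reacting atoms form a ring of six atoms. Bond orders are Wiberg bond orders in the IAO basis, at B3LYP-D3(BJ)/def2-SVP. The bond to look at now is C2-C7, which joins the atom carrying the varied group to the carbonyl carbon. The share of its change in bond order that C2-C7 has made at the transition state of the nitro member, 43%, is smaller than that at the transition state of the hydrogen member, 49%. The remaining forming bond, C1-O8, joins the oxygen to the opposite end of the chain. The share of its change in bond order that C1-O8 has made at the transition state of the nitro member, 42%, is larger than that at the transition state of the hydrogen member, 35%. Across the two bonds, the mean share of their change in bond order that the two forming bonds have made at the transition state of the hydrogen member, 42%, and that at the transition state of the nitro member, 42%, are about the same. On how evenly they change, the synchronicity at the transition state of the hydrogen member, 0.84, is smaller than that at the transition state of the nitro member, 0.98. As for the place of the saddle point along the path, the transition state is central in both members.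

The step ends in `Fc1cc(F)cc(C[C@H]2CC=CCO2)c1` and `O=[N+]([O-])[C@@H]1C=CCO[C@@H]1Cc1cc(F)cc(F)c1`, and for this end of the path, the reaction energy in electronic energy between the separate, relaxed molecules of the two sides at ωB97M-V/def2-TZVP//B3LYP-D3(BJ)/def2-SVP in the gas phase for the nitro member, -28.0 kcal/mol, is higher than that for the hydrogen member, -29.3 kcal/mol. Last comes a second pair of barriers: the barrier in electronic energy above the separated molecules at B3LYP-D3(BJ)/def2-SVP in the gas phase for the hydrogen member, 17.2 kcal/mol, is higher than that for the nitro member, 13.6 kcal/mol.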